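Student: What changes in this step, bond by bond?

Tutor: Take the step as drawn, `O=C[C@H]1[C@H](C(F)(F)F)[C@H:7]2[N:8]=[N:3][C@@H:5]1[CH:2]=[N:4]2>>O=C[C@H]1[C@H](C(F)(F)F)[CH:7]=[N:4][CH:2]=[CH:5]1.[N:3]#[N:8]`: the two bonds that break are C5-N3 and N8-C7. The step drawn here, read from left to right, is a retro-Diels-Alder loss of dinitrogen from the bicyclic adduct of an azine and an alkene.

On the left stands one molecule, `O=C[C@H]1[C@H](C(F)(F)F)[C@@H:7]2[N:4]=[CH:2][C@H:5]1[N:3]=[N:8]2`. Its bridgehead carbons are C5 and C7, each bearing one hydrogen, and three bridges of two atoms join them. One bridge is N3 and N8, joined by a double bond, with N3 on C5 and N8 on C7. A second bridge is C2 and N4, also joined by a double bond, with C2 on C5 and N4 on C7. The third is a pair of unlabelled carbons: the one on C5 bears the aldehyde group, and the one on C7 bears the trifluoromethyl group.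

On the right stand two molecules. One is dinitrogen, `[N:3]#[N:8]`, in which N3-N8 is a triple bond where the adduct has a double bond. The other is `O=C[C@@H]1[CH:5]=[CH:2][N:4]=[CH:7][C@H]1C(F)(F)F`, whose ring has six members, five carbons and one nitrogen. No pair of atoms that stands apart in the adduct is joined in the products. Within the ring, C5-C2 rises to a double bond, C7-N4 rises to a double bond, and N4-C2 drops to a single bond.

Reaction energies are differences between the separate, relaxed molecules of the two sides; the two levels differ in how the energy is computed, not in the structures: the geometries are those of B3LYP-D3(BJ)/def2-SVP; all energies are electronic energies in the gas phase. For this step the calculation gives a reaction energy of -31.4 kcal/mol at B3LYP-D3(BJ)/def2-SVP and of -37.5 kcal/mol at B3LYP-D3(BJ)/def2-TZVP; that is a shift of -6.1 kcal/mol. Over 538 counted steps of this class, the same change of level shifts the reaction energy by -5.9 kcal/mol in the median, by -6.4 kcal/mol to -5.3 kcal/mol in eight of ten; among those counted, this step lies inside that span. With a further step of this class in hand, its reaction energy at B3LYP-D3(BJ)/def2-SVP less 5.9 kcal/mol stands for the one at B3LYP-D3(BJ)/def2-TZVP, give or take 0.6 kcal/mol (how far that span reaches from its median); the margin is on the shift between the two levels alone, not on how accurate either level is. On this step: -31.4 kcal/mol less 5.9 kcal/mol gives -37.3 kcal/mol, against -37.5 kcal/mol at B3LYP-D3(BJ)/def2-TZVP, 0.2 kcal/mol away, inside the margin.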